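A: At the reactant end of the path stands `C=CCOc1cccc(C(F)(F)C(F)(F)F)c1`, or with labels `FC(F)(F)C(F)(F)c1c[c:3]([O:4][CH2:11][CH:6]=[CH2:10])[cH:1][cH:8][cH:5]1`. It has a six-membered carbon ring with a pentafluoroethyl group on one carbon. Two ring positions along, C3 carries O4, and O4 carries a three-carbon chain: C11 is the methylene end bonded to oxygen, C6 is the middle carbon, and C10 is the far end, joined to C6 by the double bond. On the ring, C3 is bonded to C1, C1 to C8 and C8 to C5.

B: And the product end?

A: That is `C=CC[C@H]1C=CC(C(F)(F)C(F)(F)F)=CC1=O`, and the whole change reads `FC(F)(F)C(F)(F)c1c[c:3]([O:4][CH2:11][CH:6]=[CH2:10])[cH:1][cH:8][cH:5]1>>FC(F)(F)C(F)(F)C1=C[C:3](=[O:4])[C@@H:1]([CH2:10][CH:6]=[CH2:11])[CH:8]=[CH:5]1`. The three-carbon chain is still intact, but it now hangs from the ring by its other end. C10 is bonded to C1, and the double bond of the chain lies between C6 and C11. O4 has become a carbonyl oxygen on C3. C1 keeps its hydrogen and now has four single bonds.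

B: Give me the bond list.

A: One bond forms and one breaks: C1-C10 forms and O4-C11 breaks. C3-O4 rises to a double bond, and so does C11-C6. C8-C5 also rises to a double bond. C1-C3, C1-C8 and C6-C10 each drop to a single bond. In the computed transition state, six of the eight labelled atoms form a ring with a boat shape, and a bond that changes lies outside it.

B: That leaves two questions. Where on the path does the transition state lie? And do O4-C11 and C1-C10 change together or one after the other?

A: Then we walk the path from the reactant end. The level is B3LYP-D3(BJ)/def2-SVP in the gas phase and the energies are given in electronic energy, unless something else is named; a barrier is counted from the minimum at the reactant end of the path. Also, bond orders are Wiberg bond orders in the IAO basis. The two bonds to watch are the one forming at C1 and the one breaking at O4. On the computed path, 49% into the stretch of the path in which the bonds change, the electronic energy at B3LYP-D3(BJ)/def2-SVP in the gas phase stands at 37.5 kcal/mol above the minimum at the reactant end of the path; C1-C10 is 2.35 Å long (bond order 0.26), O4-C11 is 2.16 Å long (0.31).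

B: Where is the saddle point itself?

A: In the calculation, the transition state comes at 57% of the stretch of the path in which the bonds change. As for its character, judged by how far the bond changes have come, the transition state is central.

B: How high is it?

A: The climb comes out as a 38.0 kcal/mol barrier in electronic energy above the minimum at the reactant end of the path at B3LYP-D3(BJ)/def2-SVP in the gas phase. Beside it stands a 45.0 kcal/mol barrier in electronic energy above the minimum at the reactant end of the path at ωB97M-V/def2-TZVP//B3LYP-D3(BJ)/def2-SVP in the gas phase.

B: Now go toward the product end. How much is left of the link between O4 and C11, and how close is C10 to the ring?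

A: Next comes this point of the path: 96% into the stretch of the path in which the bonds change, the electronic energy at B3LYP-D3(BJ)/def2-SVP in the gas phase stands at 26.1 kcal/mol above the minimum at the reactant end of the path; C1-C10 is 1.71 Å long (bond order 0.84), O4-C11 is 2.56 Å long (0.03).

B: Is there an intermediate anywhere between the two ends?

A: The computed profile is plain on that: the path has a single stage.

B: Then the second question remains. Which of the two bonds moves first?

A: For the sequence, along the path O4-C11 changes before C1-C10. Bond by bond, O4-C11 reaches half of its change at 36% of the stretch of the path in which the bonds change, and C1-C10 reaches half of its change at 66% of that stretch.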